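I start at the reactant end, with every bond still as drawn. The molecule is `[H]/[N:1]=[CH:2]/N=N\[C:8](=O)[NH2:4]`. It is an open chain. N1 is an imine nitrogen that carries one hydrogen. It is doubly bonded to C2. C2 bears one hydrogen and is linked to an azo unit of two nitrogens. The other end of that unit holds C8, the carbonyl carbon. C8 carries the amino group N4.

Now the product, `O=[C:8]1N=N[CH:2]([NH2:4])[NH:1]1`. I read it atom by atom. C8 is still a carbonyl carbon and still tied to the azo unit. C2 is still tied to the other azo nitrogen. N1 now sits between C2 and C8, so a ring of five atoms has closed. N4 has left C8 and hangs on C2 as an amino group.

I list what must happen. C2-N4 forms. N1-C8 forms. C8-N4 breaks. C2-N1 drops to a single bond. The amino group moves from one carbon to the other, and the imine nitrogen takes the place it leaves. The reacting atoms N1, C2, N4 and C8 make a ring of four atoms at the transition state.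

My questions are these. Where on the path does the transition state lie? How long are the three bonds there? How high is the barrier? Do the bond changes come in one stage or in several?

I need two conventions. For the bonds, by bond order is meant the Wiberg bond order in the IAO basis. For the heights, energies are given in electronic energy at B3LYP-D3(BJ)/def2-SVP in the gas phase, unless something else is named, and a barrier is counted from the minimum at the reactant end of the path.

I take the shape of the path as a whole. In the calculation, along the path the bonds change in one stage. That is settled, and I move on.

Next I go to the top of the path and look at the four-atom ring. N4 is held between its old carbon and its new one, and N1 faces C8. Here, 45% into the stretch of the path in which the bonds change, the electronic energy at B3LYP-D3(BJ)/def2-SVP in the gas phase stands at 50.6 kcal/mol above the minimum at the reactant end of the path; C2-N4 is 1.65 Å long (bond order 0.69), N1-C8 is 2.08 Å long (0.35), C8-N4 is 1.66 Å long (0.67). As for its place, judged by how far the bond changes have come, the transition state is central.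

Which of the ring-closing bond and the amino transfer has come further at this point? The computed bond orders say that at the transition state, N1-C8 is less advanced than C2-N4. I ask the same of the bond that is given up, and C8-N4 is further along than N1-C8 at the transition state.

I walk on toward the product end. What I want to see now is the ring closure at N1 and C8, and what remains between C8 and N4. On this side of the top, 76% into the stretch of the path in which the bonds change, the electronic energy at B3LYP-D3(BJ)/def2-SVP in the gas phase stands at 24.3 kcal/mol above the minimum at the reactant end of the path; C2-N4 is 1.47 Å long (bond order 0.99), N1-C8 is 1.61 Å long (0.84), C8-N4 is 2.08 Å long (0.19).

The last question is the height. The path itself shows a barrier in electronic energy above the minimum at the reactant end of the path at B3LYP-D3(BJ)/def2-SVP in the gas phase that comes to 50.6 kcal/mol. On the same geometries, a second energy evaluation yields a barrier in electronic energy above the minimum at the reactant end of the path at ωB97M-V/def2-TZVP//B3LYP-D3(BJ)/def2-SVP in the gas phase that comes to 47.6 kcal/mol.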